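The forecaster saw only the drawing of the step, the list of bonds that change, the level and the medium, and it saw no number from the calculation. As a synthetic chemist I would start from the same sheet of paper, so here is the step as drawn: `Fc1cccc[c:2]1[S@@+:3]([CH2-:9])[CH2:8][CH3:6]>>Fc1cccc[c:2]1[S:3][CH3:9].[CH2:8]=[CH2:6]`.

As drawn, from left to right, this step is an alpha',beta elimination of a free sulfonium ylide over five centres, the ylide carbon taking the beta hydrogen, giving an alkene and a sulfide.

Reading the drawing takes a moment. The reactant `Fc1cccc[c:2]1[S@@+:3]([CH2-:9])[CH2:8][CH3:6]` has a sulfur, S3, with a formal positive charge, and three carbons are bonded to it. C9 is a methylene carbon with a formal negative charge. C2 belongs to the aromatic ring, and a fluorine stands on the neighbouring ring carbon. C8 is the inner carbon of an ethyl group, and C6 is the end carbon of that group, which carries H6. In the drawn change H6-C9 forms, H6-C6 breaks and C8-S3 breaks, while C6-C8 rises to a double bond. What comes out is the neutral sulfide `CSc1ccccc1F` and ethylene, `C=C`, and both formal charges are gone.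

The forecaster reasoned that C9 was a strong internal base and that the proton transfer should not cost much. Breaking C8-S3 was expected to be the main expense. The forecaster reasoned that the new double bond and the neutral products should offset that expense. The forecaster guessed a single figure for the barrier of a concerted cyclic passage. The forecaster expected H6 to be shared nearly equally between C6 and C9 because the base was strong and the hydrogen unactivated. It expected H6-C6 to be clearly stretched and H6-C9 to be still somewhat long. The forecaster concluded that an exothermic step with a shared hydrogen should have a central transition state.

Now the optimised structures. Take the bond that H6 has to leave: the calculation has H6-C6 measuring 1.10 Å at the reactant end of the path, then H6-C6 measuring 1.21 Å at the transition state. The forecast of 1.32 Å for H6-C6 proved 0.11 Å too long.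

The new bond comes next, and the optimised structure has H6-C9 measuring 1.73 Å. The forecast of 1.48 Å for H6-C9 proved 0.25 Å too short.

Side by side, H6-C6 at the transition state, 1.21 Å, is shorter than H6-C9, 1.73 Å. The bond to sulfur shows C8-S3 measuring 1.85 Å at the reactant end of the path, then C8-S3 measuring 2.30 Å at the transition state. Along the chain from the hydrogen to the sulfur, the structure has an angle H6-C6-C8-S3 of -3° at the transition state.

Lengths are one way to follow a bond, and electron counts are another. For those counts, bond orders are Wiberg bond orders in the IAO basis and charges are IAO charges, at B3LYP-D3(BJ)/def2-SVP. The two bonds to H6 stand at a bond order of 0.70 for H6-C6 at the transition state and a bond order of 0.26 for H6-C9. The other two bonds of interest have a bond order of 0.45 for C8-S3 and a bond order of 1.25 for C6-C8.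

The two formally charged atoms deserve a look as well. The carbanion carbon has C9 with a charge of -0.80 e at the reactant end of the path, then C9 with a charge of -0.65 e at the transition state. The sulfur has S3 with a charge of 0.75 e at the reactant end of the path, then S3 with a charge of 0.52 e at the transition state.

How far has each bond come? H6-C9 has covered 27% of the way to its product bond order, and H6-C6 has covered 27% of the way to its product bond order. Along the path H6-C6 and H6-C9 change together. C8-S3 has covered 49% of the way to its product bond order at the transition state. The three forming and breaking bonds have made 34% of their change in bond order on average. The blind forecast that the transition state would be central does not hold: this is an early transition state. The path has a single stage.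

That leaves what the step pays and how high the climb is. The level is ωB97M-V/def2-TZVP//B3LYP-D3(BJ)/def2-SVP in the gas phase, the energies are given in enthalpy and a barrier is counted from the minimum at the reactant end of the path, unless something else is named. The step as a whole comes with a reaction energy that comes to -28.9 kcal/mol in enthalpy between the minima at the two ends of the path at ωB97M-V/def2-TZVP//B3LYP-D3(BJ)/def2-SVP in the gas phase.

A chemist asks about the solvent next, and two checks speak to that. At B3LYP-D3(BJ)/def2-SVP, in electronic energy, the SMD (solvation model based on density) continuum model of acetonitrile in place of the gas phase moves the barrier, counted from the reactant at its lowest located minimum, by 0.9 kcal/mol: the two values count as about the same. At B3LYP-D3(BJ)/def2-SVP, in electronic energy, the SMD (solvation model based on density) continuum model of toluene in place of the gas phase moves the barrier, counted from the reactant at its lowest located minimum, by 0.3 kcal/mol: the two values count as about the same.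

Last comes the climb itself, across the methods. On the geometries optimised at B3LYP-D3(BJ)/def2-SVP, the saddle point's and those of the minima on both sides, the barrier in enthalpy above the minimum at the reactant end of the path in the gas phase comes to 11.6 kcal/mol at B3LYP-D3(BJ)/def2-SVP, 12.5 kcal/mol at B3LYP/6-31G(d), 12.6 kcal/mol at B3LYP-D3(BJ)/6-31G(d), 12.9 kcal/mol at PBE0-D3(BJ)/def2-SVP and 19.3 kcal/mol at ωB97M-V/def2-TZVP. The blind forecast of 24.0 kcal/mol for the barrier in enthalpy above the minimum at the reactant end of the path at ωB97M-V/def2-TZVP//B3LYP-D3(BJ)/def2-SVP in the gas phase proved 4.7 kcal/mol too high.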